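What happens in `C[CH:7]1[CH2:9][NH:8][CH:3]1N>>C/[CH:7]=[CH:3]/N.[NH:8]=[CH2:9]`, and how high is the barrier of this step?

Start with the groups on the atoms that react. C3 carries an amino group and one hydrogen. C7, its neighbour, carries a methyl group and one hydrogen. C9 is a methylene carbon, and N8 carries one hydrogen. Both substituents of this step stand on ring carbons, outside the ring of `CC1CNC1N`. The steps of its class are taken from two public data sets and computed anew: those in which the same pattern of bonds between the same elements forms, breaks and changes in order.

The reactant is a four-membered ring of three carbons and one nitrogen, and every ring bond is single as drawn. Going round it, C3 is bonded to C7, C7 to C9, C9 to N8, and N8 back to C3. The ring nitrogen N8 therefore stands between C3 and C9, and the amino nitrogen on C3 is a separate atom outside the ring.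

Two ring bonds that share no atom are lost: C7-C9 breaks, and C3-N8 breaks. The remaining two ring bonds also share no atom, and each of them changes as well: C3-C7 rises to a double bond, and C9-N8 rises to a double bond. All four ring atoms take part, and at the saddle point the reacting atoms form a ring of four atoms. One molecule becomes two. In `C/[CH:7]=[CH:3]/N` the new double bond has the amino group on C3 and the methyl group on C7. In `[CH2:9]=[NH:8]` the new double bond joins a methylene carbon, C9, to N8, which keeps its one hydrogen.

On geometries from B3LYP-D3(BJ)/def2-SVP throughout: electronic energies in the gas phase, with barriers from the minimum at the reactant end of the path. Between B3LYP/def2-SVP and B3LYP-D3(BJ)/def2-SVP this step's barrier moves by -0.7 kcal/mol: from 68.2 kcal/mol to 67.5 kcal/mol. In its class, 85 steps computed alike, the same change comes to -0.5 kcal/mol in the median and to between -0.8 kcal/mol and +0.1 kcal/mol in eight of ten: this step lies inside that span. A small median move, -0.5 kcal/mol: what counts on a next step of this class computed alike is the allowance, 0.6 kcal/mol around the barrier at B3LYP/def2-SVP with the median added: it held in eight of ten or more of these steps. For this step too the sum came within the allowance: 67.7 kcal/mol, 0.2 kcal/mol from its barrier at B3LYP-D3(BJ)/def2-SVP; without the median added the miss is 0.7 kcal/mol; this step is one of the 85 steps counted.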